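`C[C@:7]12C[C@@H](C=O)[C@H:3]([CH:1]=[N:9]1)[N:2]=[N:4]2`

C7-N4 and N2-C3 have to break, and nothing new has to form between atoms that start apart: `C[C@:7]12C[C@@H](C=O)[C@H:3]([CH:1]=[N:9]1)[N:2]=[N:4]2>>C[C:7]1=[N:9][CH:1]=[CH:3][C@H](C=O)C1.[N:2]#[N:4]`. Reading the left side: C7 carries the methyl group and is joined to N9, N4 and a ring methylene. C3 is joined to N2, C1 and the ring carbon that bears the aldehyde group. N2 and N4 share a double bond and bridge C3 and C7, across a ring of six atoms: C7, N9, C1, C3, the aldehyde-bearing carbon and the methylene. Once the bridge leaves, N4-N2 rises to a triple bond, as dinitrogen. The ring of six stays, with its bonds rearranged: C7-N9 rises to a double bond, C3-C1 rises to a double bond, and C1-N9 drops to a single bond.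

As drawn, from left to right, this step is a retro-Diels-Alder loss of dinitrogen from the bicyclic adduct of an azine and an alkene.

What I need to pin down: how high is the barrier, from which zero is it counted, and how far does the number move when the level changes on fixed geometries?

Ground rule for these notes: what follows is electronic energy at ωB97M-V/def2-TZVP on geometries from B3LYP-D3(BJ)/def2-SVP in the gas phase wherever nothing else is named, with each barrier counted from the reactant at its lowest located minimum. For this saddle point, the calculation has a barrier in electronic energy above the reactant at its lowest located minimum at ωB97M-V/def2-TZVP//B3LYP-D3(BJ)/def2-SVP in the gas phase that comes to 10.2 kcal/mol.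

The minimum at the reactant end of the path is a starting point of its own, and I keep it as a separate entry. For that zero I note down a barrier in electronic energy above the minimum at the reactant end of the path at ωB97M-V/def2-TZVP//B3LYP-D3(BJ)/def2-SVP in the gas phase that comes to 10.2 kcal/mol.

Next, the level of theory. Keeping the structures of the saddle point and of the minima on both sides as B3LYP-D3(BJ)/def2-SVP gave them, the barrier in electronic energy above the reactant at its lowest located minimum in the gas phase is 6.7 kcal/mol at B3LYP-D3(BJ)/def2-SVP, 9.0 kcal/mol at M06-2X/6-311+G(d,p), 10.4 kcal/mol at ωB97X-D/6-311+G(d,p), 10.3 kcal/mol at ωB97X-D/def2-TZVP and 10.2 kcal/mol at ωB97M-V/def2-TZVP. Shifts against the geometry's own level go in the margin. First note: going from B3LYP-D3(BJ)/def2-SVP to M06-2X/6-311+G(d,p)//B3LYP-D3(BJ)/def2-SVP, in electronic energy in the gas phase, raises the barrier, counted from the reactant at its lowest located minimum, by 2.3 kcal/mol. Second note: going from B3LYP-D3(BJ)/def2-SVP to ωB97X-D/6-311+G(d,p)//B3LYP-D3(BJ)/def2-SVP, in electronic energy in the gas phase, raises the barrier, counted from the reactant at its lowest located minimum, by 3.7 kcal/mol. Third note: going from B3LYP-D3(BJ)/def2-SVP to ωB97X-D/def2-TZVP//B3LYP-D3(BJ)/def2-SVP, in electronic energy in the gas phase, raises the barrier, counted from the reactant at its lowest located minimum, by 3.6 kcal/mol.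

Where does the path end once dinitrogen has left? The step has a -37.0 kcal/mol reaction energy in electronic energy between the minima at the two ends of the path at B3LYP-D3(BJ)/def2-SVP in the gas phase. The step ends with a -38.8 kcal/mol reaction energy in electronic energy between the minima at the two ends of the path at ωB97M-V/def2-TZVP//B3LYP-D3(BJ)/def2-SVP in the gas phase.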